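`O=[S@@:2]1[CH2:3][CH:1]=[CH:6][CH2:7][O:8]1>>O=[S:2]=[O:8].[CH2:3]=[CH:1][CH:6]=[CH2:7]`

`O=[S@:2]1[CH2:3][C:1](c2ccc(Cl)cc2)=[CH:6][CH2:7][O:8]1>>O=[S:2]=[O:8].Clc1ccc([C:1](=[CH2:3])[CH:6]=[CH2:7])cc1`

Read from left to right, both reactions drawn here are of one class: each is a retro-hetero-Diels-Alder loss of sulfur dioxide from a sultine to a diene.

What stays the same in the hydrogen member and the 4-chlorophenyl member is the ring that comes apart: six atoms, S2, C3, C1, C6, C7 and O8 in that sequence. S2 also carries one oxygen outside the ring, and C1 and C6 are joined by the ring's one carbon-carbon double bond. C3 and C7 are methylene carbons, C3 bonded to sulfur and C7 to oxygen. Two bonds break in each reaction, C3-S2 and C7-O8, and no new link between atoms forms. The remaining bonds rearrange: C3-C1 rises to a double bond, C6-C7 rises to a double bond, C1-C6 drops to a single bond, and O8-S2 rises to a double bond. The one change from member to member sits on C1: a hydrogen in the hydrogen member, a 4-chlorophenyl group in the 4-chlorophenyl member. C1 is in neither breaking bond; it stands next to C3, one end of the C3-S2 bond. Each reaction gives sulfur dioxide, made of S2, O8 and the outer oxygen, plus a diene: butadiene from the hydrogen member, and from the 4-chlorophenyl member the butadiene with that group on C1.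

The numbers compared are electronic energies in the gas phase; which barrier is the lower is said only for gaps over 1.0 kcal/mol; both levels are asked on one set of geometries, optimised at B3LYP-D3(BJ)/def2-SVP; both members' barriers are counted from the reactant at its lowest located minimum. The members are compared by their exo transition states, and the endo ones are left out.

The hydrogen member's barrier stands at 21.2 kcal/mol and the 4-chlorophenyl member's at 21.0 kcal/mol at B3LYP-D3(BJ)/def2-SVP; at 0.2 kcal/mol apart the two are too close to call.

At ωB97M-V/def2-TZVP the calculation gives 27.0 kcal/mol for the hydrogen member and 25.4 kcal/mol for the 4-chlorophenyl member, a gap of 1.6 kcal/mol with the 4-chlorophenyl member as the lower.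

The hydrogen member's barrier moves by +5.8 kcal/mol from B3LYP-D3(BJ)/def2-SVP to ωB97M-V/def2-TZVP, the 4-chlorophenyl member's by +4.4 kcal/mol; the gap between the two, counted as the 4-chlorophenyl member's barrier less the hydrogen member's, changes from -0.2 kcal/mol to -1.6 kcal/mol, by 1.4 kcal/mol.

With 240 pairs of 221 reactions of this class counted, a single barrier moves by a median of 5.6 kcal/mol, the gap of a pair by a median of 0.4 kcal/mol, signs left aside; eight of ten gaps keep within 1.2 kcal/mol; the order that is called at B3LYP-D3(BJ)/def2-SVP, in 117 pairs, stands at ωB97M-V/def2-TZVP in 87, is turned round in 1 and is too close to call in 29; the count holds this pair too.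

For a further pair of this class, take the gap at B3LYP-D3(BJ)/def2-SVP as the estimate of the gap at ωB97M-V/def2-TZVP, usually to within 1.2 kcal/mol; the barriers themselves move at least twice as far: 5.6 kcal/mol in the median against 0.4 kcal/mol; what is counted is how the change of level carries through a pair, not the error of either level.

With 1.4 kcal/mol, the move of this pair's gap lies beyond the 1.2 kcal/mol that eight of ten keep; too close to call at B3LYP-D3(BJ)/def2-SVP, the pair's order is called at ωB97M-V/def2-TZVP: the 4-chlorophenyl member has the lower barrier.

How often such an estimate holds was counted on some computed cases of the class; for further cases it may hold less often.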